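`COC(=O)C[N:6]=[N+:3]=[N-:9].c1cc([C:5]#[CH:8])co1`

Start with the ring of five reacting atoms at the saddle point, N6, N3, N9, C5 and C8, and find them in the reaction as drawn: `COC(=O)C[N:6]=[N+:3]=[N-:9].c1cc([C:5]#[CH:8])co1>>COC(=O)C[n:6]1[n:3][n:9][c:5](-c2ccoc2)[cH:8]1`. As drawn, from left to right, this step is a 1,3-dipolar cycloaddition of an azide to an alkyne.

Where do you look in the structures? N6 is the azide nitrogen that carries the methylene group, and that methylene group stands next to the ester group. N9 is the terminal nitrogen of the azide. C5 is the alkyne carbon joined to the oxygen-containing ring, and C8 is the alkyne carbon that carries hydrogen. Two bonds form, N6-C8 and N9-C5, and the product holds a five-membered ring with three nitrogens in a row.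

The saddle point and the minima on both sides were optimised at B3LYP-D3(BJ)/def2-SVP, and every other level is a single point on those geometries. So two questions are open for you. How high is this barrier at each level? And how far does the number differ from one level to another?

Before any number, you need one convention: unless something else is named, barriers are counted from the separated molecules and given in electronic energy, in the gas phase, at B3LYP-D3(BJ)/def2-SVP.

Take the shifts first, in the order the names suggest: one basis set after another under one functional name, then two other functionals. With B3LYP-D3(BJ)/def2-SVP as the reference, ωB97X-D/def2-SVP//B3LYP-D3(BJ)/def2-SVP gives a barrier, counted from the separated molecules, that is 4.1 kcal/mol higher, in electronic energy in the gas phase. What does the next basis set give? With B3LYP-D3(BJ)/def2-SVP as the reference, ωB97X-D/6-311+G(d,p)//B3LYP-D3(BJ)/def2-SVP gives a barrier, counted from the separated molecules, that is 5.8 kcal/mol higher, in electronic energy in the gas phase. And the third basis set? With B3LYP-D3(BJ)/def2-SVP as the reference, ωB97X-D/def2-TZVP//B3LYP-D3(BJ)/def2-SVP gives a barrier, counted from the separated molecules, that is 8.1 kcal/mol higher, in electronic energy in the gas phase. Now you change the functional on the second of those basis sets. With B3LYP-D3(BJ)/def2-SVP as the reference, M06-2X/6-311+G(d,p)//B3LYP-D3(BJ)/def2-SVP gives a barrier, counted from the separated molecules, that is 5.7 kcal/mol higher, in electronic energy in the gas phase. And another functional on the third? With B3LYP-D3(BJ)/def2-SVP as the reference, ωB97M-V/def2-TZVP//B3LYP-D3(BJ)/def2-SVP gives a barrier, counted from the separated molecules, that is 5.7 kcal/mol higher, in electronic energy in the gas phase.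

So what does each barrier come to? You start from a 13.8 kcal/mol barrier at B3LYP-D3(BJ)/def2-SVP in the gas phase, in electronic energy, above the separated molecules. In the order you just went through, the calculation gives a 17.9 kcal/mol barrier at ωB97X-D/def2-SVP//B3LYP-D3(BJ)/def2-SVP in the gas phase, in electronic energy, above the separated molecules. Next stands a 19.6 kcal/mol barrier at ωB97X-D/6-311+G(d,p)//B3LYP-D3(BJ)/def2-SVP in the gas phase, in electronic energy, above the separated molecules. Then comes a 21.9 kcal/mol barrier at ωB97X-D/def2-TZVP//B3LYP-D3(BJ)/def2-SVP in the gas phase, in electronic energy, above the separated molecules. After that you read a 19.5 kcal/mol barrier at M06-2X/6-311+G(d,p)//B3LYP-D3(BJ)/def2-SVP in the gas phase, in electronic energy, above the separated molecules. Last of the six comes a 19.5 kcal/mol barrier at ωB97M-V/def2-TZVP//B3LYP-D3(BJ)/def2-SVP in the gas phase, in electronic energy, above the separated molecules.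

Now the two ends of the path, in the same order of levels. You begin with a reaction energy of -74.8 kcal/mol at B3LYP-D3(BJ)/def2-SVP in the gas phase, in electronic energy, between the separate, relaxed molecules of the two sides. Next comes a reaction energy of -81.6 kcal/mol at ωB97X-D/def2-SVP//B3LYP-D3(BJ)/def2-SVP in the gas phase, in electronic energy, between the separate, relaxed molecules of the two sides. After that you have a reaction energy of -75.6 kcal/mol at ωB97X-D/6-311+G(d,p)//B3LYP-D3(BJ)/def2-SVP in the gas phase, in electronic energy, between the separate, relaxed molecules of the two sides. Then you read a reaction energy of -73.7 kcal/mol at ωB97X-D/def2-TZVP//B3LYP-D3(BJ)/def2-SVP in the gas phase, in electronic energy, between the separate, relaxed molecules of the two sides. Then stands a reaction energy of -73.6 kcal/mol at M06-2X/6-311+G(d,p)//B3LYP-D3(BJ)/def2-SVP in the gas phase, in electronic energy, between the separate, relaxed molecules of the two sides. Closing the row is a reaction energy of -74.5 kcal/mol at ωB97M-V/def2-TZVP//B3LYP-D3(BJ)/def2-SVP in the gas phase, in electronic energy, between the separate, relaxed molecules of the two sides.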